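Which bonds change when one open-chain molecule rearranges into an isomer, and what barrier does the step carry? The reaction as drawn is `C[C@H:5]([C:3]#N)/[C:4](O)=[N:9]/N>>C/[CH:5]=[C:4](\O)[N:9](N)[C:3]#N`: C5 carries a methyl group, one hydrogen and the cyano group through C3, and its neighbour C4 carries a hydroxyl group and a double bond to N9, which itself carries an amino group. Steps of two public data sets, computed anew, with the same pattern of forming, breaking and order-changing bonds between the same elements make up its class.

The reactant has no ring and one stereocentre, C5, whose four different substituents are the methyl group, the hydrogen, the cyano carbon C3 and C4. One molecule enters the step and one leaves it. The methyl, hydroxyl and amino groups stay on the atoms that bear them, and no hydrogen changes place. The nitrogen-nitrogen bond and the triple bond of the cyano group stand in both structures. C5 and N9 are not neighbours: C4 stands between them, and the cyano group passes from the carbon at one end of this chain to the nitrogen at the other.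

In the same step, C5-C3 breaks, N9-C3 forms, C5-C4 rises to a double bond and C4-N9 drops to a single bond. In the product, C5 bears the methyl group and one hydrogen beside its double bond to C4 and is no longer a stereocentre, while N9 now bears both the amino group and the cyano group. At the saddle point the reacting atoms C3, C4, C5 and N9 form a ring of four atoms.

Gas phase, electronic energies, barriers from the minimum at the reactant end of the path; the geometries come from B3LYP-D3(BJ)/def2-SVP. The barrier of this step: 64.3 kcal/mol at B3LYP/def2-SVP; 64.5 kcal/mol at B3LYP-D3(BJ)/def2-SVP; the move, +0.2 kcal/mol. Of its class 282 steps are computed alike: for them that move has a median of -0.1 kcal/mol, and eight of ten lie between -0.8 kcal/mol and +0.5 kcal/mol: this step lies inside that span. A small median move, -0.1 kcal/mol: what counts on a next step of this class computed alike is the allowance, 0.7 kcal/mol around the barrier at B3LYP/def2-SVP with the median added: it held in eight of ten or more of these steps. On this step itself 64.3 kcal/mol with the median added gives 64.2 kcal/mol, 0.3 kcal/mol from the 64.5 kcal/mol at B3LYP-D3(BJ)/def2-SVP: within that allowance; taken as it is, the barrier at B3LYP/def2-SVP misses that at B3LYP-D3(BJ)/def2-SVP by 0.2 kcal/mol; this step is itself among the 282 steps counted.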